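In `Fc1c(F)c(F)c([C:5]#[N+:8][S-:4])c(F)c1F.C[C:7]#[C:6]Br>>C[c:7]1[c:5](-c2c(F)c(F)c(F)c(F)c2F)[n:8][s:4][c:6]1Br` the bonds to be made are C5-C7 and S4-C6, and no bond has to be broken outright. The two triple bonds, C5-N8 and C7-C6, keep their atoms joined and end up as bonds of a ring. On the left stands `Fc1c(F)c(F)c([C:5]#[N+:8][S-:4])c(F)c1F`, a nitrile sulfide: the pentafluorophenyl group is bonded to C5, C5 is triply bonded to N8, and N8 is bonded to S4. Drawn this way, N8 carries a formal positive charge and S4 a formal negative charge. Its partner `C[C:7]#[C:6]Br` is a short alkyne: C7 carries the methyl group, C6 carries the bromine, and a triple bond joins the two. The atoms C5, N8 and S4 make up a three-atom chain with C5 and S4 at its ends, and each end takes one alkyne carbon: C5 pairs with C7, and S4 pairs with C6. Three atoms and two atoms give the five-membered ring of `C[c:7]1[c:5](-c2c(F)c(F)c(F)c(F)c2F)[n:8][s:4][c:6]1Br`, which runs S4, N8, C5, C7, C6 and back to S4. The bromine stands on the ring carbon bonded to sulfur, and the methyl group stands on the carbon next to the one bearing the pentafluorophenyl group. Both formal charges are gone in the product, which is drawn as a neutral ring. The three substituents stay on the same atoms on both sides of the arrow: C5, C7 and C6. What remains to ask is the height of the saddle point that links these two sides.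

No structure was relaxed in a solvent: each number there rests on single points at the gas-phase geometries and is set against the gas phase; energies are electronic, at B3LYP-D3(BJ)/def2-SVP, the barrier counted from the complex of the two partners; 0.5 kcal/mol or less counts as about the same. The calculation finds a barrier of 18.7 kcal/mol in the gas phase for passing that saddle point. Acetonitrile leaves the barrier unchanged to the tenth of a kcal/mol in the conductor-like model and raises it by 0.2 kcal/mol in SMD: both count as about the same as in the gas phase. Toluene leaves the barrier unchanged to the tenth of a kcal/mol in the conductor-like model and raises it by 0.5 kcal/mol in SMD: both count as about the same as in the gas phase. In the conductor-like model the barrier comes out about the same in acetonitrile and in toluene: 0.0 kcal/mol apart. The charges are IAO charges. The labelled atoms are S4, N8 and C5 of the nitrile sulfide and C6 and C7 of the alkyne, with C5-C7 and S4-C6 as the new bonds and C5-N8 and C7-C6 as the two drawn triple bonds that end as ring bonds. At the transition state the labelled atoms bear 0.14 e more charge, signs aside, than at the reactant end of the path. In every 100 steps computed alike whose labelled atoms bear over 0.10 e more charge, signs aside, at the transition state, acetonitrile in the conductor-like model lowers the barrier in 62, raises it in 17 and leaves it about the same in 21: this step belongs to the 21 with about the same barrier; in SMD acetonitrile leaves this step's barrier about the same.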